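`[N-:3]=[N+:4]=[O:1].Fc1ccc([C:9]#[CH:6])cc1`

On the alkyne, C9 carries a phenyl ring with fluorine para to it and C6 carries one hydrogen; on the other molecule, the three-atom chain has N4 in the middle, with oxygen O1 at one end and nitrogen N3 at the other: `[N-:3]=[N+:4]=[O:1].Fc1ccc([C:9]#[CH:6])cc1>>Fc1ccc(-[c:9]2[o:1][n:4][n:3][cH:6]2)cc1`. As drawn, from left to right, this step is a 1,3-dipolar cycloaddition of nitrous oxide to an alkyne. Nitrous oxide is drawn with a negative formal charge on N3, a positive formal charge on N4 and none on O1, while the product carries no formal charges. Two bonds form, and each joins an end of the chain to a carbon of the alkyne: O1-C9 forms at the carbon bearing the aryl group, and N3-C6 forms at the carbon bearing the hydrogen. O1-N4 drops to a single bond in the product as drawn, and C9-C6 drops from a triple to a double bond. The five-membered ring of the product holds one oxygen, two adjacent nitrogens and two adjacent carbons, and O1 stands between N4 and C9. As its zero a barrier has the separated molecules; nothing was optimised in a solvent model: the gas-phase geometries are kept, and the energy in such a model is computed on them as they are; every barrier here is an electronic energy at B3LYP-D3(BJ)/def2-SVP. From the gas phase to a conductor-like polarizable continuum model of toluene this step's barrier goes from 23.2 kcal/mol to 24.1 kcal/mol, and the shift is +0.9 kcal/mol. Across the 119 steps counted in this class, the same change of medium shifts the barrier by +1.0 kcal/mol in the median, and by +0.8 kcal/mol to +1.3 kcal/mol in eight of ten; this step is one of the counted; it lies within that span. For a further step that belongs to this class, to get the barrier in the conductor-like model of toluene, add 1.0 kcal/mol to the one in the gas phase, the margin being 0.3 kcal/mol (so far does the span reach from its median); the margin is as wide as the shift scatters in the class and says nothing of a model's accuracy. On the present step 23.2 kcal/mol plus 1.0 kcal/mol comes out at 24.2 kcal/mol, and the calculation in the conductor-like model of toluene has 24.1 kcal/mol, a distance of 0.1 kcal/mol, inside the margin; with nothing added the gap would be 0.9 kcal/mol.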